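`CC(C)C[C:2]#[CH:7].C[B:8](Cl)[Cl:4]>>CC(C)C/[C:2](=[CH:7]/[Cl:4])[B:8](C)Cl`

`Cl[C:2]#[CH:7].C[B:8](Cl)[Cl:4]>>C[B:8](Cl)/[C:2](Cl)=[CH:7]\[Cl:4]`

One class holds both reactions shown: taken from left to right as drawn, either one is a haloboration of an alkyne, boron and the halogen adding to one side over four centres.

The single change between the two reactions is the group on C2: an isobutyl group in the isobutyl member, a chlorine atom in the chloro member. On the left-hand side of each reaction stand two separate molecules. One is a terminal alkyne, in which C2 and C7 are joined by a triple bond and C7 bears a hydrogen atom. The other, identical in both members, is a borane: B8 carries a methyl group and two chlorine atoms, and Cl4 is one of these. On the right-hand side of each reaction stands one molecule, an alkene. Two bonds form, C2-B8 and C7-Cl4, and B8-Cl4 breaks; C2-C7, a triple bond on the left-hand side, is drawn as a double bond on the right-hand side. The changed group sits directly on a reacting atom on both sides. In the isobutyl member, C2 holds the methylene end of the isobutyl group; in the chloro member, C2 holds a chlorine atom that is distinct from Cl4. On the right-hand side, that group and B8 share C2, and Cl4 stands on the neighbouring C7.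

A difference of 1.0 kcal/mol or less is too close to call; above that, the lower reaction energy is the more negative or less positive one; the four reaction energies are electronic energies, computed at B3LYP-D3(BJ)/def2-SVP; either member's reaction energy is a difference between the separate, relaxed molecules of the two sides: right-hand side less left-hand side; in the solvent model no structure is relaxed again: reactants and products stand as optimised in the gas phase.

Taken in the gas phase, the reaction energy is -16.8 kcal/mol in the isobutyl member's case and -23.7 kcal/mol in the chloro member's: a difference of 6.9 kcal/mol, and the chloro member lies lower.

For the reaction energy in a conductor-like polarizable continuum model of acetonitrile the calculation returns -14.7 kcal/mol for the isobutyl member and -22.8 kcal/mol for the chloro member; the chloro member's reaction energy is the lower of the two, by 8.1 kcal/mol.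

The difference, the chloro member's reaction energy less the isobutyl member's, is what a formal exchange would cost or give: the chloro member's reaction forwards together with the isobutyl member's backwards.

The shifts from the gas phase to the conductor-like model of acetonitrile are +2.1 kcal/mol (the isobutyl member) and +0.9 kcal/mol (the chloro member); the difference reads -6.9 kcal/mol in the gas phase and -8.1 kcal/mol in the conductor-like model of acetonitrile and so changes by 1.2 kcal/mol.

The count for this class covers 33 pairs built from 38 reactions: a reaction energy shifts by 1.1 kcal/mol in the median, a difference by 0.4 kcal/mol (sizes only); eight in ten differences change by 0.6 kcal/mol at most; a lower member is named in the gas phase in 23 pairs; in the conductor-like model of acetonitrile that member stays lower in 22, gives way in none, and the call is too close in 1; this pair is part of that count.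

For one more pair from the class, the difference in the gas phase is kept as the estimate in the conductor-like model of acetonitrile, with 0.6 kcal/mol either way covering eight cases out of ten; the ranking is kept in 22 of 23 ranked pairs; the 0.4 kcal/mol of a difference compares with 1.1 kcal/mol for a reaction energy on its own: at least double; the counts compare one setting with the other and give no verdict on the continuum model.

For this pair the rule is off by 1.2 kcal/mol, a miss outside the 0.6 kcal/mol that covers eight pairs in ten; the chloro member stays the lower member, in the gas phase and in the conductor-like model of acetonitrile.

How often such an estimate holds was counted on some computed cases of the class; for further cases it may hold less often.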